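`O=C1C=CC(=O)c2c1c(O)c(Oc1ccccc1)[c:3]([Br:1])c2O.[Cu:2]<-1(<-[n]2c(-c3[n]1cccc3)cccc2)[O:4]C`

The organic partner is a naphthoquinone, and the carbon to watch is C3 on its benzene ring, which holds Br1 and sits between a carbon bearing a phenoxy group and a carbon bearing a hydroxyl. Here is that naphthoquinone with its copper complex, centred on Cu2: `O=C1C=CC(=O)c2c1c(O)c(Oc1ccccc1)[c:3]([Br:1])c2O.[Cu:2]<-1(<-[n]2c(-c3[n]1cccc3)cccc2)[O:4]C>>[Cu:2]<-1([Br:1])([O:4]C)(<-[n]2ccccc2-c2cccc[n]21)[c:3]1c(O)c2C(=O)C=CC(c2c(O)c1Oc1ccccc1)=O`. The step is the cleavage of an aryl-halogen bond at a neutral copper complex, an oxidative addition. By the drawing, Cu2-C3 and Cu2-Br1 form, and C3-Br1 breaks. The origin of energies and structures is OrbMol v2, a neural network potential. The ligands of Cu2 at the start include bipyridine and methoxide. At the start the two molecules form one complex. The aryl halide is not yet bound to Cu2 at the start, and its approach is part of the climb. All three points were calculated as singlets.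

The forecaster saw the drawing, the kind of step, the method and a note on the starting form, and no number. The forecaster judged that the firm, neutral bipyridine chelate and the strongly donating methoxide made the copper rich enough in electrons to push charge into the antibonding orbital of C3-Br1, although it noted that copper holds its filled shell tightly. It reasoned that the fused quinone ring helped by withdrawing electrons and lowering the acceptor orbital at C3, while the flanking hydroxyl and phenoxy groups crowded the incoming metal. It also expected that the neighbouring hydroxyl might hydrogen-bond to O4 in the starting minimum and deepen the reference point, though a like contact could give some relief at the saddle. It settled on a substantial barrier, moderated by the electron-poor ring. For the product, the forecaster pictured a crowded metal carrying aryl, bromide, methoxide and the chelate, and it judged that the new bonds would nearly repay the broken one, leaving the step uphill once copper's reluctance and the lost hydrogen bond were counted. It therefore expected a fairly late saddle, with Cu2-C3 already near its final length and C3-Br1 stretched well past its normal one.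

OrbMol v2 was fitted to ωB97M-V/def2-TZVPD, and a small network taught at that level on like steps corrected its electronic energies. The electronic energies hold no zero-point energy. Numbers mean gas-phase electronic energy, counted from the starting minimum, unless said otherwise. The calculation yields a climb of 24.9 kcal/mol in electronic energy to the saddle point. One arrangement and conformer of the partners was followed, and a lower one is not ruled out. On the barrier in electronic energy the forecaster said 27.0 kcal/mol, which is 2.1 kcal/mol too high. The second minimum sits 17.1 kcal/mol above the first in electronic energy. For end minus start in electronic energy the forecast was 9.0 kcal/mol, 8.1 kcal/mol too low. That leaves 7.8 kcal/mol in electronic energy for the reverse step. Thermal terms were taken from the uncorrected potential. Those terms give a barrier that comes to 22.9 kcal/mol in free energy (298 K, one atmosphere, low modes after Grimme). The free energy of the step at 298 K comes to 15.0 kcal/mol.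

How late is the saddle? At the saddle point Cu2-Br1 is 2.35 Å, in the product form 2.31 Å. At the saddle point the angle C3-Cu2-Br1 is 62°, in the product form 87°. The angle O4-Cu2-C3 is 88° in the transition state and 83° in the product form. At the transition state Cu2-O4 is 1.92 Å, in the product form 1.84 Å. At the saddle point C3-Br1 comes to 2.24 Å; it is 1.88 Å in the reactant form and 2.90 Å in the product form. The forecast of 2.28 Å for C3-Br1 at the saddle came out 0.04 Å too long. Cu2-C3 goes from 1.99 Å at the saddle to 1.88 Å in the product form. On Cu2-C3 in the transition state the forecaster offered 2.00 Å, which is 0.01 Å too long. Copper holds one nitrogen of the chelating ligand only loosely at the end of this step.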